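A: The forecaster could see the structures and the two bonds that change. It could see no computed energy and no computed length.

B: Then draw the step as it saw it.

A: `[N:5]1(CC=C(c2ccccc2)CC1)CCC#Cc1ccc(cc1)OC.[Br:7][CH2:6]C=C>>C=C[CH2:6][N@@+:5]1(CCC#Cc2ccc(OC)cc2)CC=C(c2ccccc2)CC1.[Br-:7]`

B: What can anyone read off those structures?

A: The substrate carries N5 in a ring, with three carbons on it, and a side chain that bears an alkyne and a methoxyphenyl ring. The allyl bromide carries Br7 on C6, and C6 also bears a vinyl group. In the products N5 bears four carbons and a positive charge, and Br7 is a bromide ion. N5-C6 forms and C6-Br7 breaks. In kind, the step is a substitution of halide by a tertiary amine.

B: How did the forecaster reason from there?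

A: It reasoned that N5 would attack C6 from the rear and that bromide would leave. The forecaster thought that two neutral partners become a charged pair, and that only the attraction within the pair would offset the cost of separating the charges.

B: What should help?

A: The forecaster expected the vinyl group to stabilise the loosely bound C6 at the saddle point. It judged bromide a good leaving group. It concluded that these features should lower the barrier relative to a simple alkyl bromide.

B: And the shape of the saddle point?

A: The forecaster expected C6-Br7 to be stretched well beyond its normal length, with bromide substantially ionic. It reasoned that the vinyl group should permit a slightly looser N5-C6 contact.

B: Now the calculation. What stands behind its numbers?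

A: Both geometries and energies were taken from OrbMol v2, a neural network potential. For the energies, the measure is gas-phase free energy (low modes treated after Grimme, 298 K, 1 atm), from the two partners' complex, where nothing else is named.

B: How high is the step?

A: The calculation shows a 28.4 kcal/mol barrier. The blind forecast of 17.0 kcal/mol for the barrier came out 11.4 kcal/mol too low. The path was followed from a single starting conformer.

B: What does the saddle point look like?

A: GFN2-xTB gave the Wiberg bond orders and the charges. Around the reacting carbon the structure has a bond order of 0.33 for N5-C6 in the transition state and a bond order of 0.45 for C6-Br7.

B: Where does the charge go?

A: The substrate has given up charge at the saddle point, and the allyl bromide has taken up charge at the saddle point.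

B: And the angle at the reacting carbon?

A: The optimised structure has N5-C6-Br7 at 161° in the transition state.

B: Now the forming bond.

A: The structures give N5-C6 measuring 1.52 Å at the product end and N5-C6 at 2.02 Å at the transition state. The forecast of 2.05 Å for N5-C6 turned out 0.03 Å too long.

B: And the bond to bromide?

A: Here the computed geometries have C6-Br7 at 1.96 Å at the start of the path and C6-Br7 at 2.56 Å at the saddle. The guess of 2.55 Å for C6-Br7 proved 0.01 Å too short. The potential aims to copy ωB97M-V/def2-TZVPD.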